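The question is which bonds change in the step `O=[C:3]([N:5]=[N+:2]=[N-:7])[CH2:1]Cl>>[N:7]#[N:2].O=[C:3]=[N:5][CH2:1]Cl` and how high its barrier stands.

The bond C1-N5 forms, and C1-C3 and N5-N2 break: one bond made, two lost. The reactant `[N-:7]=[N+:2]=[N:5][C:3](=O)[CH2:1]Cl` is a single molecule, an acyl azide: the carbonyl carbon C3 bears the oxygen, the chloromethyl carbon C1 and the azide chain, which runs N5, N2, N7. As drawn, N5 is bonded to C3 and N2, N2 carries a formal positive charge and N7 a formal negative charge. Two products stand on the right. One is dinitrogen, `[N:7]#[N:2]`, made of N2 and N7. The other is the isocyanate `O=[C:3]=[N:5][CH2:1]Cl`, in which N5 stands between C3 and C1.

Read across the arrow, the chloromethyl group changes its place: C1 leaves C3 and lands on N5, the very atom that gives up N2. Both events belong to the same step as written. C1 keeps its chlorine and its two hydrogens, and the carbon-oxygen bond on C3 is drawn double on both sides. N5 has two neighbours on each side of the arrow, with C1 in the place of N2. C3 has three neighbours on the left and two on the right. Two further bonds change their order as drawn. C3-N5 rises to a double bond, which gives the isocyanate chain of oxygen, C3 and N5. N2-N7 rises to a triple bond. The formal charges of the azide chain are gone, and both products are drawn with none. So the step takes one neutral molecule to two neutral molecules, and the height of its barrier is what the structures leave open.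

Each number in a solvent rests on single points at the gas-phase geometries, in electronic energy at B3LYP-D3(BJ)/def2-SVP, and is set against the gas phase; the barrier is counted from the minimum at the reactant end of the path; up to 0.5 kcal/mol counts as about the same. For this rearrangement the calculation finds a barrier of 36.7 kcal/mol in the gas phase. In acetonitrile the conductor-like model lowers the barrier by 1.1 kcal/mol and SMD lowers it by 0.5 kcal/mol: the second counts as about the same as in the gas phase. In toluene the conductor-like model lowers the barrier by 0.6 kcal/mol and SMD lowers it by 0.1 kcal/mol: the second counts as about the same as in the gas phase. Between the two solvents in the conductor-like model the barrier differs by 0.5 kcal/mol, which counts as about the same. By charge is meant the IAO charge. The labelled atoms are C1, the chloromethyl carbon, C3, the carbonyl carbon, and N5, N2 and N7, the three azide nitrogens; at them C1-N5 forms, C1-C3 and N5-N2 break, C3-N5 rises to a double bond and N2-N7 rises to a triple bond. The labelled atoms bear 0.38 e less charge, whatever its sign, at the transition state than at the reactant end of the path. Take 100 steps computed alike whose labelled atoms bear over 0.10 e less charge, signs aside, at the transition state: acetonitrile in the conductor-like model lowers the barrier in 31 of them, leaves it about the same in 36 and raises it in 33; this step is among the 31 with the lower barrier; in SMD acetonitrile leaves this step's barrier about the same. With the geometries unchanged, a better level, ωB97M-V/def2-TZVP, gives this step a gas-phase barrier of 28.2 kcal/mol.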